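Two bonds have to be made in `Fc1cccc([C:7]([CH:6]=[C:8]=[O:5])=[O:2])c1.CO[C:1]#[CH:3]>>CO[c:1]1[o:2][c:7](-c2cccc(F)c2)[cH:6][c:8](=[O:5])[cH:3]1`: O2-C1 and C8-C3. No bond is drawn as breaking. O2 is the carbonyl oxygen on C7, which also bears the fluorophenyl ring. C8 is the carbon that carries O5, and C1 and C3 are the two ends of the alkyne, with the methoxy group on C1. The step drawn here, read from left to right, is a [4+2] cycloaddition of an alpha-oxoketene with an alkyne to a 4H-pyran-4-one.

What else changes between the two drawings? O2-C7 drops to a single bond. C7-C6 rises to a double bond. C6-C8 drops to a single bond. C1-C3 is a triple bond on the left and a double bond on the right. O2, C7, C6, C8, C3 and C1 make up a six-membered ring in the product, and O5 stays on C8 as a carbonyl oxygen.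

Where do the structures come from? The saddle point and the minima on both sides were optimised at B3LYP-D3(BJ)/def2-SVP. Each other level named here is a single point on those geometries. Two questions are open: how high the saddle point lies at each level, and how far each barrier shifts against the level of the geometry.

How high does it lie at the level of the geometry? Barriers are counted from the separated molecules; unless something else is named they are given in electronic energy, in the gas phase, at B3LYP-D3(BJ)/def2-SVP. The calculation finds a barrier of 2.8 kcal/mol in electronic energy above the separated molecules at B3LYP-D3(BJ)/def2-SVP in the gas phase. The step as a whole comes with a reaction energy in electronic energy between the separate, relaxed molecules of the two sides at B3LYP-D3(BJ)/def2-SVP in the gas phase that comes to -75.9 kcal/mol.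

What does PBE0-D3(BJ)/def2-SVP give, with the basis set of the optimisation? This single point yields a barrier of 2.7 kcal/mol in electronic energy above the separated molecules at PBE0-D3(BJ)/def2-SVP//B3LYP-D3(BJ)/def2-SVP in the gas phase. For the two ends of the step there is a reaction energy in electronic energy between the separate, relaxed molecules of the two sides at PBE0-D3(BJ)/def2-SVP//B3LYP-D3(BJ)/def2-SVP in the gas phase that comes to -83.7 kcal/mol. In electronic energy in the gas phase, the change from B3LYP-D3(BJ)/def2-SVP to PBE0-D3(BJ)/def2-SVP//B3LYP-D3(BJ)/def2-SVP moves the barrier, counted from the separated molecules, by 0.1 kcal/mol, which counts as about the same.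

What belongs to M06-2X/6-31G(d), with another functional and another basis set? This single point returns a barrier of 5.8 kcal/mol in electronic energy above the separated molecules at M06-2X/6-31G(d)//B3LYP-D3(BJ)/def2-SVP in the gas phase. The two ends of the step are separated by a reaction energy in electronic energy between the separate, relaxed molecules of the two sides at M06-2X/6-31G(d)//B3LYP-D3(BJ)/def2-SVP in the gas phase that comes to -77.6 kcal/mol. In electronic energy in the gas phase, the change from B3LYP-D3(BJ)/def2-SVP to M06-2X/6-31G(d)//B3LYP-D3(BJ)/def2-SVP raises the barrier, counted from the separated molecules, by 3.0 kcal/mol.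

And ωB97X-D/def2-TZVP, the remaining level, with its own functional and basis set? Here the saddle point comes out with a barrier of 10.0 kcal/mol in electronic energy above the separated molecules at ωB97X-D/def2-TZVP//B3LYP-D3(BJ)/def2-SVP in the gas phase. The step as a whole carries a reaction energy in electronic energy between the separate, relaxed molecules of the two sides at ωB97X-D/def2-TZVP//B3LYP-D3(BJ)/def2-SVP in the gas phase that comes to -71.3 kcal/mol. In electronic energy in the gas phase, the change from B3LYP-D3(BJ)/def2-SVP to ωB97X-D/def2-TZVP//B3LYP-D3(BJ)/def2-SVP raises the barrier, counted from the separated molecules, by 7.2 kcal/mol.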